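Student: How high is the barrier of this step, and how much room do I leave around a figure for a further step of its kind?

Tutor: Start with the drawing, `C/[C:1](O)=[CH:2]\[CH:8]=O>>C[C@@H:1](O)[CH:2]=[C:8]=O`: C1 carries a methyl group and a hydroxyl group and is joined by a double bond to C2, a carbon with one hydrogen; C8, the neighbour of C2, is an aldehyde carbon that holds H8 and a doubly bonded oxygen. The steps of one class all share one pattern of changing bonds between the same elements; in this step a carbon-hydrogen bond forms, a carbon-hydrogen bond breaks, a carbon-carbon single bond becomes a double bond and a carbon-carbon double bond becomes a single bond; the members are steps that start from one molecule, taken from a public data set and computed anew. The sorting looks at the changing bonds and at which of them share an atom, at nothing beyond in the molecule; the members hold up to 8 non-hydrogen atoms.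

The reactant is an enol and an aldehyde in one molecule, and C1 and C8 are both bonded to C2. H8 is the atom that changes partner: C8-H8 breaks and C1-H8 forms. In the same step C8-C2 rises to a double bond and C1-C2 drops to a single bond. At the saddle point the reacting atoms C1, C2, C8 and H8 form a ring of four atoms. What is new in the product, `C[C@@H:1](O)[CH:2]=[C:8]=O`, is a ketene unit: C8 bears no hydrogen and has double bonds to C2 and to its oxygen, while C1, carrying the methyl group, the hydroxyl group, H8 and C2, is a stereocentre, drawn with one configuration.

The two barriers told here count from the minimum at the reactant end of the path; in this class one molecule passes through the saddle point; all at B3LYP-D3(BJ)/def2-SVP in the gas phase, the geometries and harmonic frequencies too. The zero-point energy is the vibrational energy left at absolute zero; the saddle point's share less the starting point's is added to the electronic barrier. With zero-point energy the barrier of this step reads 56.8 kcal/mol, in electronic energy 60.1 kcal/mol: they differ by the correction, -3.3 kcal/mol. 194 steps of the class are counted: their median correction is -4.1 kcal/mol, and four of five run from -4.6 kcal/mol to -3.4 kcal/mol; this step's correction lies over that range. A margin of 0.7 kcal/mol around the electronic barrier less 4.1 kcal/mol took in at least four in five of these steps: keep it for a further step. For this step the median correction gives 56.0 kcal/mol, the computed barrier 56.8 kcal/mol: a gap of 0.8 kcal/mol, outside the margin.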